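Look at the bonds, class. In `CC(NC[CH2:2][OH:7])[N:6]=[CH2:1]` two bonds to hydrogen break, C2-H2 and O7-H7. Two bonds form in return, N6-H2 and C1-H7. Read the labels with me. C2 is the carbon that carries the hydroxyl oxygen O7, and it gives up H2. O7 gives up H7. Where do the two hydrogens go? They go to the imine end of the same molecule, H2 to the nitrogen and H7 to the terminal methylene carbon. While that happens, C2-O7 rises to a double bond, and C1-N6 drops to a single bond. What you are left with is `CC(NC[CH:2]=[O:7])[NH:6][CH3:1]`, an aldehyde at one end of the chain and a methylamino group at the other. Count the reacting atoms at the saddle point, C1, H7, O7, C2, H2 and N6: they form a ring of six atoms.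

The saddle point and the minima on both sides of it were optimised at B3LYP-D3(BJ)/def2-SVP in the gas phase. Every other level you meet today is a single point on those geometries. Now you need the convention for the energies: barriers are counted from the minimum at the reactant end of the path; unless something else is named they are given in electronic energy, in the gas phase, at B3LYP-D3(BJ)/def2-SVP.

What is open? How high is the barrier of this double hydrogen transfer, and how does the number differ when you change the level? You take the shifts before the barriers. Begin with the level that keeps the basis set of the geometry: set against B3LYP-D3(BJ)/def2-SVP, B3LYP/def2-SVP//B3LYP-D3(BJ)/def2-SVP raises the barrier, counted from the minimum at the reactant end of the path, by 1.2 kcal/mol, both in electronic energy in the gas phase. And the third level? Here, set against B3LYP-D3(BJ)/def2-SVP, ωB97M-V/def2-TZVP//B3LYP-D3(BJ)/def2-SVP raises the barrier, counted from the minimum at the reactant end of the path, by 7.0 kcal/mol, both in electronic energy in the gas phase.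

Now the barriers themselves, in the same order of levels. The geometry's own level yields a 44.8 kcal/mol barrier in electronic energy above the minimum at the reactant end of the path at B3LYP-D3(BJ)/def2-SVP in the gas phase. Next you have a 46.0 kcal/mol barrier in electronic energy above the minimum at the reactant end of the path at B3LYP/def2-SVP//B3LYP-D3(BJ)/def2-SVP in the gas phase. The third single point comes out as a 51.8 kcal/mol barrier in electronic energy above the minimum at the reactant end of the path at ωB97M-V/def2-TZVP//B3LYP-D3(BJ)/def2-SVP in the gas phase.

What does the step return once the aldehyde stands? For the geometry's own level the calculation finds a reaction energy of -6.8 kcal/mol in electronic energy between the minima at the two ends of the path at B3LYP-D3(BJ)/def2-SVP in the gas phase. Beside it stands a reaction energy of -6.3 kcal/mol in electronic energy between the minima at the two ends of the path at B3LYP/def2-SVP//B3LYP-D3(BJ)/def2-SVP in the gas phase. The remaining single point has a reaction energy of -6.1 kcal/mol in electronic energy between the minima at the two ends of the path at ωB97M-V/def2-TZVP//B3LYP-D3(BJ)/def2-SVP in the gas phase.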